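`C[C:4](C)=[S+:5][O-:6].CC(=O)[C:1]#[CH:2]`

The forecaster pictured the C4-S5-O6 unit adding by its two ends across the triple bond C1-C2. Before any number, what can be read off the drawings? Two bonds must form, C4-C1 and O6-C2, and a ring of five atoms closes in the product, with a double bond left between C1 and C2 and the C4-S5 double bond dropping to a single bond. Partner A is `C[C:4](C)=[S+:5][O-:6]`, which bears C4, S5 and O6, and partner B is `[CH:2]#[C:1]C(C)=O`, which bears C1 and C2. C1 bears the acetyl group, C2 bears a hydrogen, and C4 bears two methyl groups.

The forecaster reasoned that the acetyl group made C2 the electrophilic end of the alkyne. It reasoned that the carbonyl would stabilise charge developing at C1. It judged O6 to be the more nucleophilic terminus, so O6-C2 should run ahead of C4-C1. The forecaster thought that joining C4 to C1 would be demanding, and it expected C4-C1 to stay considerably longer than O6-C2 at the transition state. The forecaster assumed a dipole high in energy and a triple bond activated by its carbonyl, and it expected a strongly exothermic ring closure. It concluded that the transition state should be early, with only partial bond formation. It inferred from the same points how high the barrier should be.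

What has to be known, then? Three things: the height of the barrier, the length of each new bond at the saddle point, and the place of that point along the path.

Energies need a convention, and here it is: the level is ωB97M-V/def2-TZVP//B3LYP-D3(BJ)/def2-SVP in the gas phase and the energies are given in electronic energy, unless something else is named; a barrier is counted from the separated molecules. Between the two ends of the step lies a -54.9 kcal/mol reaction energy in electronic energy between the separate, relaxed molecules of the two sides at ωB97M-V/def2-TZVP//B3LYP-D3(BJ)/def2-SVP in the gas phase. What does the crossing cost? The calculation gives a 17.1 kcal/mol barrier in electronic energy above the separated molecules at ωB97M-V/def2-TZVP//B3LYP-D3(BJ)/def2-SVP in the gas phase. The blind forecast of 13.0 kcal/mol for the barrier in electronic energy above the separated molecules at ωB97M-V/def2-TZVP//B3LYP-D3(BJ)/def2-SVP in the gas phase was 4.1 kcal/mol too low.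

How long are the two contacts at the saddle point? The optimised structure has C4-C1 at 2.71 Å at the transition state. The forecast of 2.45 Å for C4-C1 was 0.26 Å too short. The second contact comes out as O6-C2 at 1.74 Å. The forecast of 2.05 Å for O6-C2 was 0.31 Å too long. What distances must these contacts reach in the ring? The product end of the path has C4-C1 at 1.53 Å at the product end of the path and O6-C2 at 1.33 Å.

What moves at the saddle point? The structure there has a single imaginary frequency of 425i cm-1. O6-C2 makes up 87% of the stretching of the two forming bonds in the imaginary mode, and C4-C1 makes up 13% of the stretching of the two forming bonds in the imaginary mode.

Which way could electrons go between the molecules? The frontier orbitals offer two routes, and the gap from the HOMO of partner B to the LUMO of partner A at B3LYP-D3(BJ)/def2-SVP, 5.6 eV, is larger than the gap from the HOMO of partner A to the LUMO of partner B at B3LYP-D3(BJ)/def2-SVP, 4.6 eV. Which way has charge gone by the saddle point? For that, a definition is needed: charges are IAO charges and bond orders are Wiberg bond orders in the IAO basis, at B3LYP-D3(BJ)/def2-SVP. In the calculation, partner A has given up 0.21 e of charge at the transition state, and partner B has taken up 0.21 e of charge at the transition state. One atom can be followed along the way: the path opens with O6 with a charge of -0.81 e at the reactant end of the path and reaches O6 with a charge of -0.60 e at the transition state. On the other side, the path opens with C1 with a charge of -0.10 e at the reactant end of the path and reaches C1 with a charge of -0.18 e at the transition state.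

What of the bonds themselves? The two new ones stand at C4-C1 with a bond order of 0.16 and O6-C2 with a bond order of 0.55. The old framework has C4-S5 with a bond order of 1.40, C1-C2 with a bond order of 2.29 and S5-O6 with a bond order of 1.03.

Does the saddle point stand close to the separated molecules or close to the ring? Here the measure is the share of each change already made. C4-C1 has made 16% of its change in bond order, and O6-C2 has made 46% of its change in bond order. On average the two forming bonds stand at 31% of their change in bond order. The blind forecast that the transition state would be early holds: this is an early transition state.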